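`COC(=O)[C:8]1=[CH:1][C@H:5]2[C@@H]([N+](=O)[O-])C[C@@H:3]1[O:2][C:6]2=O`

What becomes of the bonds C5-C6 and C3-O2 in the step `COC(=O)[C:8]1=[CH:1][C@H:5]2[C@@H]([N+](=O)[O-])C[C@@H:3]1[O:2][C:6]2=O>>COC(=O)[C:8]1=[CH:3]C[C@H]([N+](=O)[O-])[CH:5]=[CH:1]1.O=[C:6]=[O:2]`, and what is to be allowed for on the barrier of a next step of its class?

The step drawn here, read from left to right, is a retro-Diels-Alder loss of carbon dioxide from the bicyclic adduct of a 2-pyrone and an alkene.

C5-C6 and C3-O2 are the two bonds that break, and both tie the lactone bridge to the carbocycle. The reactant is a bicycle with three bridges between the bridgehead carbons C3 and C5. One bridge is the lactone unit, O2 on C3 and the carbonyl carbon C6 on C5, with O2 and C6 bonded to each other. A second bridge is the alkene unit, C8 on C3 and C1 on C5, joined by a double bond; C1 carries a hydrogen and C8 the methyl ester group. The third bridge is saturated: a methylene carbon on C3 and, on C5, a carbon carrying the nitro group. C3 and C5 each carry one hydrogen. The alkene bridge and the saturated bridge make up the six-membered carbocycle.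

The lactone bridge leaves as carbon dioxide, where O2-C6 rises to a double bond beside the carbonyl oxygen on C6. In the carbocycle, C5-C1 and C8-C3 each rise to a double bond, and C1-C8 drops to a single bond. The new ring is a cyclohexadiene whose two double bonds are joined through C1-C8; C3 and C5 are now alkene carbons with one hydrogen each, and C8 carries the methyl ester group on its double bond to C3.

On geometries from B3LYP-D3(BJ)/def2-SVP throughout: electronic energies in the gas phase, with barriers from the reactant at its lowest located minimum. 30.9 kcal/mol at B3LYP-D3(BJ)/def2-SVP, 28.5 kcal/mol at B3LYP-D3(BJ)/def2-TZVP: this step's barrier moves by -2.4 kcal/mol between the two. For that change the class's median is -2.4 kcal/mol over 244 steps computed alike; eight of ten lie between -3.0 kcal/mol and -1.9 kcal/mol; this step lies inside that span. For a next step of this class computed alike, add the class's median to its barrier at B3LYP-D3(BJ)/def2-SVP and allow 0.6 kcal/mol either way for the barrier at B3LYP-D3(BJ)/def2-TZVP: the sum lay that near in eight of ten or more of the steps counted. With nothing added this step's barriers at B3LYP-D3(BJ)/def2-SVP and at B3LYP-D3(BJ)/def2-TZVP lie 2.4 kcal/mol apart; adding the median gives 28.5 kcal/mol and leaves 0.0 kcal/mol: within the allowance. This step is one of the 244 steps counted. This step's barrier is better taken from ωB97M-V/def2-TZVP, which on the same geometries gives 37.4 kcal/mol.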